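Notes to self on `CC[S-:5].C[CH2:4][F:7]>>CC[S:5][CH2:4]C.[F-:7]`. Start with the drawing. S5 is the anionic sulfur of `CC[S-:5]` and carries one ethyl group. C4 is the methylene carbon of `C[CH2:4][F:7]`, bonded to a methyl group, two hydrogens and F7. The bond S5-C4 forms and the bond C4-F7 breaks, giving `CCSCC` and `[F-]`.

What would one expect without a computer? The forecaster reasoned that fluoride is a poor leaving group, since the bond to be broken is short and strong. It reasoned that the charge is spread out at the transition state, so the continuum should stabilise it only in part. The forecaster thought that the soft, polarizable thiolate should ease the climb somewhat, but that it would give up some solvation on approach. The alkyl groups on the reacting atoms were expected to matter hardly at all. For the energy balance, the forecaster argued that the new bond is weaker than the old one, and that strong solvation of the small product anion should pay this back.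

Convention before any energy: energies are given in electronic energy at ωB97M-V/def2-TZVP//B3LYP-D3(BJ)/ma-def2-SVP (with p functions on hydrogen) in a conductor-like polarizable continuum model of acetonitrile, unless something else is named, and a barrier is counted from the separated molecules; the geometries were optimised in that medium too. For this saddle point the calculation finds a 24.6 kcal/mol barrier in electronic energy above the separated molecules at ωB97M-V/def2-TZVP//B3LYP-D3(BJ)/ma-def2-SVP (with p functions on hydrogen) in a conductor-like polarizable continuum model of acetonitrile. The blind forecast of 26.0 kcal/mol for the barrier in electronic energy above the separated molecules at ωB97M-V/def2-TZVP//B3LYP-D3(BJ)/ma-def2-SVP (with p functions on hydrogen) in a conductor-like polarizable continuum model of acetonitrile was 1.4 kcal/mol too high, which counts as a hit. The balance of the two sides comes out as a -8.5 kcal/mol reaction energy in electronic energy between the separate, relaxed molecules of the two sides at ωB97M-V/def2-TZVP//B3LYP-D3(BJ)/ma-def2-SVP (with p functions on hydrogen) in a conductor-like polarizable continuum model of acetonitrile. On that balance: the blind forecast of -6.0 kcal/mol for the reaction energy in electronic energy between the separate, relaxed molecules of the two sides at ωB97M-V/def2-TZVP//B3LYP-D3(BJ)/ma-def2-SVP (with p functions on hydrogen) in a conductor-like polarizable continuum model of acetonitrile was 2.5 kcal/mol too high.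

Now the same saddle point quoted in other ways. Across the levels, keeping the structures of the saddle point and of the minima on both sides as B3LYP-D3(BJ)/ma-def2-SVP (with p functions on hydrogen) gave them, the barrier in electronic energy above the separated molecules in a conductor-like polarizable continuum model of acetonitrile is 19.9 kcal/mol at B3LYP-D3(BJ)/ma-def2-SVP (with p functions on hydrogen), 19.6 kcal/mol at B3LYP-D3(BJ)/def2-TZVP, 23.0 kcal/mol at PBE0-D3(BJ)/def2-TZVP, 26.1 kcal/mol at ωB97X-D/def2-TZVP and 24.6 kcal/mol at ωB97M-V/def2-TZVP.

Then the medium, all at the geometry's own level. With dichloromethane, going from the gas phase to a conductor-like polarizable continuum model of dichloromethane at B3LYP-D3(BJ)/ma-def2-SVP (with p functions on hydrogen), both on the geometries optimised in a conductor-like polarizable continuum model of acetonitrile, in electronic energy, raises the barrier, counted from the separated molecules, by 9.9 kcal/mol. With acetonitrile, going from the gas phase to a conductor-like polarizable continuum model of acetonitrile at B3LYP-D3(BJ)/ma-def2-SVP (with p functions on hydrogen), both on the geometries optimised in a conductor-like polarizable continuum model of acetonitrile, in electronic energy, raises the barrier, counted from the separated molecules, by 10.9 kcal/mol. Going from the gas phase to a conductor-like polarizable continuum model of water at B3LYP-D3(BJ)/ma-def2-SVP (with p functions on hydrogen), both on the geometries optimised in a conductor-like polarizable continuum model of acetonitrile, in electronic energy, raises the barrier, counted from the separated molecules, by 11.1 kcal/mol.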